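I read the drawing before anything else. In `C[S@:8]([CH2:3][CH:6]=[CH2:9])=[N:5]S(=O)(=O)c1cccnc1`, S8 carries a methyl group and an allyl group, and it is doubly bonded to N5. N5 carries a sulfonyl group, and that group ends in a pyridine ring. The allyl group runs from C3 on sulfur through C6 to the terminal C9.

Now the whole change: `C[S@:8]([CH2:3][CH:6]=[CH2:9])=[N:5]S(=O)(=O)c1cccnc1>>C[S:8][N:5](S(=O)(=O)c1cccnc1)[CH2:9][CH:6]=[CH2:3]`.

As drawn, from left to right, this step is a [2,3] rearrangement of an allyl sulfilimine to an N-allyl sulfenamide.

I do the bookkeeping and commit to it. C9-N5 is the new bond. C3-S8 breaks. C9-C6 and S8-N5 each drop to a single bond, and C6-C3 rises to a double bond. S8 keeps its methyl group, and N5 keeps its sulfonyl group.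

Two questions are open. How high is the barrier to this step? How far does that number differ from level to level?

I fix the geometries. The saddle point and the minima on both sides were optimised at B3LYP-D3(BJ)/def2-SVP, and every other level is a single point on those geometries. The level is B3LYP-D3(BJ)/def2-SVP in the gas phase, the energies are given in electronic energy and a barrier is counted from the reactant at its lowest located minimum, unless something else is named.

I begin with the geometry's own level. The calculation puts a barrier of 15.0 kcal/mol at B3LYP-D3(BJ)/def2-SVP in the gas phase, in electronic energy, above the reactant at its lowest located minimum on this step. For the whole step I note a reaction energy of -25.0 kcal/mol at B3LYP-D3(BJ)/def2-SVP in the gas phase, in electronic energy, between the reactant and the product, each at its lowest located minimum.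

Next comes B3LYP/6-31G(d). Here I write down a barrier of 17.2 kcal/mol at B3LYP/6-31G(d)//B3LYP-D3(BJ)/def2-SVP in the gas phase, in electronic energy, above the reactant at its lowest located minimum. Beside it stands a reaction energy of -20.9 kcal/mol at B3LYP/6-31G(d)//B3LYP-D3(BJ)/def2-SVP in the gas phase, in electronic energy, between the reactant and the product, each at its lowest located minimum. In electronic energy in the gas phase, the change from B3LYP-D3(BJ)/def2-SVP to B3LYP/6-31G(d)//B3LYP-D3(BJ)/def2-SVP raises the barrier, counted from the reactant at its lowest located minimum, by 2.2 kcal/mol.

Now I take ωB97X-D/def2-SVP and ωB97X-D/def2-TZVP, one basis set and then the other. The step shows a barrier of 21.4 kcal/mol at ωB97X-D/def2-SVP//B3LYP-D3(BJ)/def2-SVP in the gas phase, in electronic energy, above the reactant at its lowest located minimum. It comes with a reaction energy of -27.5 kcal/mol at ωB97X-D/def2-SVP//B3LYP-D3(BJ)/def2-SVP in the gas phase, in electronic energy, between the reactant and the product, each at its lowest located minimum. In electronic energy in the gas phase, the change from B3LYP-D3(BJ)/def2-SVP to ωB97X-D/def2-SVP//B3LYP-D3(BJ)/def2-SVP raises the barrier, counted from the reactant at its lowest located minimum, by 6.4 kcal/mol.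

On to the second basis set. Here the computed step has a barrier of 25.6 kcal/mol at ωB97X-D/def2-TZVP//B3LYP-D3(BJ)/def2-SVP in the gas phase, in electronic energy, above the reactant at its lowest located minimum. I pair it with a reaction energy of -16.4 kcal/mol at ωB97X-D/def2-TZVP//B3LYP-D3(BJ)/def2-SVP in the gas phase, in electronic energy, between the reactant and the product, each at its lowest located minimum. In electronic energy in the gas phase, the change from B3LYP-D3(BJ)/def2-SVP to ωB97X-D/def2-TZVP//B3LYP-D3(BJ)/def2-SVP raises the barrier, counted from the reactant at its lowest located minimum, by 10.6 kcal/mol.

Two levels remain, and I go through them one at a time. What does M06-2X/def2-TZVP give? I find a barrier of 24.7 kcal/mol at M06-2X/def2-TZVP//B3LYP-D3(BJ)/def2-SVP in the gas phase, in electronic energy, above the reactant at its lowest located minimum. The step ends with a reaction energy of -17.7 kcal/mol at M06-2X/def2-TZVP//B3LYP-D3(BJ)/def2-SVP in the gas phase, in electronic energy, between the reactant and the product, each at its lowest located minimum. In electronic energy in the gas phase, the change from B3LYP-D3(BJ)/def2-SVP to M06-2X/def2-TZVP//B3LYP-D3(BJ)/def2-SVP raises the barrier, counted from the reactant at its lowest located minimum, by 9.7 kcal/mol.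

And ωB97M-V/def2-TZVP? I record a barrier of 25.5 kcal/mol at ωB97M-V/def2-TZVP//B3LYP-D3(BJ)/def2-SVP in the gas phase, in electronic energy, above the reactant at its lowest located minimum. Its partner is a reaction energy of -17.0 kcal/mol at ωB97M-V/def2-TZVP//B3LYP-D3(BJ)/def2-SVP in the gas phase, in electronic energy, between the reactant and the product, each at its lowest located minimum. In electronic energy in the gas phase, the change from B3LYP-D3(BJ)/def2-SVP to ωB97M-V/def2-TZVP//B3LYP-D3(BJ)/def2-SVP raises the barrier, counted from the reactant at its lowest located minimum, by 10.5 kcal/mol.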